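The bonds that have to be made and broken are read by their atom labels from `ClC=[C:2]=[O:4].CC[C:1](C)=[C:8]=O>>CC[C@:1]1(C)/[C:2](=C/Cl)[O:4][C:8]1=O`. The step drawn here, read from left to right, is a [2+2] cycloaddition of two ketenes to a 4-alkylidene beta-lactone (the diketene type). Two bonds have to be made: C1-C2 and C8-O4. No bond between two atoms is lost outright. C1-C8 drops to a single bond, and C2-O4 drops to a single bond. One molecule, `[O:4]=[C:2]=CCl`, is chloroketene. Its C2 is the central carbon of the ketene, doubly bonded to O4 on one side and on the other side to a carbon that bears one chlorine and one hydrogen. The other molecule, `CC[C:1](C)=[C:8]=O`, is ethylmethylketene. Here C8 is the central carbon and carries its own oxygen, a second oxygen that stands outside the list of changing bonds. C1 is the end carbon of this ketene, and it bears an ethyl group and a methyl group and has no hydrogen. The new C1-C2 bond joins this substituted end carbon to the central carbon of chloroketene. The new C8-O4 bond joins the central carbon of ethylmethylketene to the oxygen of chloroketene. The product is a one-to-one adduct with a new four-membered ring of C1, C2, O4 and C8. C1 now bears four different groups, the ethyl group, the methyl group, C2 and C8, and is a stereocentre, drawn with one configuration. C2 bears the ring oxygen O4 and a double bond, drawn with one geometry, to the chlorine-bearing carbon outside the ring. C8 is now the carbonyl carbon of the lactone. The geometries come from B3LYP-D3(BJ)/def2-SVP; the barriers, electronic energies in the gas phase, count from the separated molecules. -6.7 kcal/mol: by so much this step's barrier moves from B3LYP/def2-SVP, 15.1 kcal/mol, to B3LYP-D3(BJ)/def2-SVP, 8.4 kcal/mol. The class's own record, 266 steps computed alike: a median move of -6.1 kcal/mol, eight of ten from -7.6 kcal/mol to -4.8 kcal/mol: this step lies inside that span. The barrier at B3LYP/def2-SVP with the class's median added came within 1.5 kcal/mol of the barrier at B3LYP-D3(BJ)/def2-SVP in eight of ten or more of these steps: allow for as much on a next step of the class. Tried on this step: 9.0 kcal/mol expected, 8.4 kcal/mol found at B3LYP-D3(BJ)/def2-SVP: off by 0.6 kcal/mol, inside the allowance.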